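`C[C@@H:9](C(F)(F)F)[CH2:7][N+:8](C)(C)[O-:4]>>C[C:9](C(F)(F)F)=[CH2:7].C[N:8](C)[OH:4]`

`CN(C)C(=O)[C@@H:9](C)[CH2:7][N+:8](C)(C)[O-:4]>>CN(C)C(=O)[C:9](C)=[CH2:7].C[N:8](C)[OH:4]`

Read from left to right, both reactions drawn here are of one class: each is a Cope elimination.

In both reactions the reacting framework is the same. Each reactant is a tertiary amine oxide in which a chain runs from C9 through C7 to N8. N8 carries two methyl groups and O4, with a formal positive charge on N8 and a formal negative charge on O4. C7 is a methylene carbon, and C9 bears H9, a methyl group and the one group that varies. In the same step H9-O4 forms, H9-C9 breaks and C7-N8 breaks, while C9-C7 rises to a double bond. In the trifluoromethyl member the varied group is a carbon bearing three fluorine atoms. In the dimethylcarbamoyl member it is a carbonyl carbon bonded to a nitrogen with two methyl groups. Each group is bonded directly to C9, an atom at which bonds change, and none of its own atoms takes part in a bond that forms or breaks. Each reaction gives two neutral molecules. One is an alkene with C7 as its methylene end, its C9 bearing the methyl group and the varied group. The other, the same for both members, is dimethylhydroxylamine.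

The level B3LYP-D3(BJ)/def2-SVP and the gas phase apply to every barrier here; a barrier means, for both members, the height above the reactant at its lowest located minimum; at 1.0 kcal/mol or less a gap counts as too close to call; the geometries come from B3LYP-D3(BJ)/def2-SVP for both kinds of energy, the harmonic frequencies from the same level; for the free energies every molecule counts as an ideal gas at 1 atm and 298.15 K.

In electronic energy one finds a barrier of 15.8 kcal/mol for the trifluoromethyl member and of 17.7 kcal/mol for the dimethylcarbamoyl member; the trifluoromethyl member's is the lower by 1.9 kcal/mol.

For the trifluoromethyl member the barrier in free energy is 11.2 kcal/mol, for the dimethylcarbamoyl member it is 14.2 kcal/mol: the trifluoromethyl member has the lower barrier, by 3.0 kcal/mol.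

The trifluoromethyl member's barrier moves by -4.6 kcal/mol from electronic energy to free energy, the dimethylcarbamoyl member's by -3.5 kcal/mol; with its sign, as the dimethylcarbamoyl member's barrier less the trifluoromethyl member's, the gap reads +1.9 kcal/mol and then +3.0 kcal/mol: a move of 1.1 kcal/mol.

For the 65 pairs counted in this class, which 82 reactions make up, a barrier's move has a median size of 4.5 kcal/mol, a gap's move one of 0.9 kcal/mol, and eight of ten gaps move by no more than 1.5 kcal/mol; of the 57 pairs with a called gap in electronic energy the order is the same in free energy for 46, the other way round for none and too close to call for 11; this pair is one of those counted.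

Turning to a further pair of the class, carry the gap over from electronic energy to free energy unchanged and allow 1.5 kcal/mol, which covers eight cases of ten; a single barrier is another matter: its median move, 4.5 kcal/mol, is at least twice the gap's, 0.9 kcal/mol; these numbers are on the change of the kind of energy alone, not on how true the harmonic treatment is.

The gap of this pair moves by 1.1 kcal/mol, which lies within the 1.5 kcal/mol that covers eight cases of ten; the order of the two holds, with the trifluoromethyl member the lower in electronic energy as in free energy.

How often such an estimate holds was counted on some computed cases of the class; for further cases it may hold less often.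

With the geometries unchanged, a better level, ωB97M-V/def2-TZVP, gives electronic barriers of 23.5 kcal/mol for the trifluoromethyl member and 23.1 kcal/mol for the dimethylcarbamoyl member. By those values the two barriers are too close to rank. In free energy, by the same corrections as above, they become 18.9 kcal/mol for the trifluoromethyl member and 19.6 kcal/mol for the dimethylcarbamoyl member, so there the two barriers are too close to rank.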